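What is the barrier of the step `CC(C)(C)O[C@:8](Oc1ccccc1)([N@H+:7](CCCN)CCCCN1CC1)[O-:2].c1[nH:6][c:3](ccc1)=[O:4]>>C(CN1CC1)CC[N:7](CCCN)[C@:8]([OH:2])(OC(C)(C)C)Oc1ccccc1.c1ccc[n:6][c:3]1[OH:4]`, and how long are O2-H6 and H7-O4 at its transition state?

The forecaster thought that the pyridone would act as a shuttle for two protons. The forecaster reasoned that charge separation should strongly destabilise the substrate. It also expected the alkoxide at O2 to be extremely basic and the ammonium hydrogen on N7 to be very acidic. It expected the neutral product to lie well below the reactants, even after the cost of turning the pyridone into its less favoured tautomer. The forecaster concluded that a strongly downhill step should have an early barrier.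

The forecaster expected a concerted but clearly asynchronous transfer. The alkoxide should be the strongest driving site, so H6 should move first and sit almost entirely on O2 in the transition state. The forecaster reasoned that the pyridone ring would then take on pyridonate character. That character should make O4 more basic and should draw H7 off N7. H7 would then be in flight between N7 and O4 at the highest point.

Now the structures as drawn. In the substrate C8 carries O2, N7, a tert-butoxy group and a phenoxy group. O2 bears the formal negative charge, and N7 bears H7 and the formal positive charge. In the pyridone H6 sits on N6, and O4 is doubly bonded to C3. The bonds O2-H6 and H7-O4 form, and the bonds N7-H7 and N6-H6 break. In the products O2 is a hydroxyl oxygen and N7 is neutral, O4 carries the former H7, and N6 bears no hydrogen.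

The change drawn is a proton relay through 2-pyridone which converts a zwitterionic tetrahedral adduct into the neutral form.

The source of energies and structures is a neural network potential named OrbMol v2. Gas-phase electronic energy is meant, measured from the path's first minimum; at the start of the path the molecules form a single complex.

Energetically the step comes to a reaction energy of 2.0 kcal/mol, between the path's two minima, with the products together as one complex. At this level and between these minima, the guess of a strongly downhill step did not hold. The step has a 7.2 kcal/mol barrier. The blind guess of 3.0 kcal/mol for the barrier came out 4.2 kcal/mol too low. Just one starting conformer and arrangement of the partners was followed.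

For the geometry, the computation finds an N7-H7 separation of 1.04 Å at the start of the path and N6-H6 at 1.04 Å at the reactant end of the path. Opposite them stand O2-H6 at 1.00 Å at the product end of the path and H7-O4 at 1.00 Å at the path's end.

GFN2-xTB yielded the bond orders, of Wiberg's kind. The two carbons C8 and C3 show a C8-O2 bond order of 1.07 in the transition state and an O4-C3 bond order of 1.32. Around H6 stand an O2-H6 bond order of 0.68 and an N6-H6 bond order of 0.18. The lengths around this hydrogen are N6-H6 at 1.55 Å at the transition state and O2-H6 at 1.05 Å at the saddle. The forecast of 1.04 Å for O2-H6 ended up 0.01 Å too short.

The computed saddle point has an N7-H7 bond order of 0.54 and an H7-O4 bond order of 0.33 around H7. Its lengths around this second hydrogen are N7-H7 at 1.20 Å at the saddle and H7-O4 at 1.32 Å in the transition state. The guess of 1.33 Å for H7-O4 came out 0.01 Å too long. The potential approximates ωB97M-V/def2-TZVPD. A fit to DFT on steps of this kind lowered the energy of the saddle point by three tenths of a kcal/mol. Zero-point energy is not part of the electronic energies, while a hydrogen moves in this step.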